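Across `N[C:7](=O)[CH2:9]/[N:6]=[N:3]/O>>N[C:7](=O)[N:3](O)[N:6]=[CH2:9]` the bond to be made is C7-N3 and the bond to be broken is C9-C7. The steps of its class are taken from two public data sets and computed anew: those in which the same pattern of bonds between the same elements forms, breaks and changes in order.

The reactant `N[C:7](=O)[CH2:9]/[N:6]=[N:3]/O` is an open chain. At one end stands a primary amide: C7 carries the carbonyl oxygen and the amino group, and its remaining bond goes to the methylene carbon C9. C9 bears two hydrogens and is joined by a single bond to N6. N6 carries no group of its own and is joined by a double bond to N3, and N3 bears a hydroxyl group. The reacting atoms lie along the chain in the sequence C7, C9, N6, N3, and the bond to be made joins the two ends of that stretch. At the saddle point these reacting atoms form a ring of four atoms.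

As drawn, the step carries the carbamoyl unit, C7 with its oxygen and amino group intact, from carbon to nitrogen: it is detached from C9 and attached at N3, across the three atoms C9, N6 and N3. The links between these three atoms rearrange with it: C9-N6 rises to a double bond and N3-N6 drops to a single bond. The hydroxyl group remains on N3, the two hydrogens remain on C9, and the amino group remains on C7. The product `[CH2:9]=[N:6][N:3](O)[C:7](N)=O` is again an open chain, and what is new in it is the C7-N3 bond and the double bond C9-N6: C9 is now a methylene end, N3 bears the hydroxyl group, N6 and C7, and C7 bears the carbonyl oxygen, the amino group and N3.

Counted from the minimum at the reactant end of the path: electronic energies, gas phase, geometries from B3LYP-D3(BJ)/def2-SVP throughout. Between B3LYP/def2-SVP and B3LYP-D3(BJ)/def2-SVP this step's barrier moves by -0.8 kcal/mol: from 75.4 kcal/mol to 74.6 kcal/mol. Among the 30 steps of its class computed alike the median move is -0.5 kcal/mol; between -1.1 kcal/mol and +0.3 kcal/mol lie eight of ten: this step lies inside that span. Between B3LYP/def2-SVP and B3LYP-D3(BJ)/def2-SVP the class's median move is small, -0.5 kcal/mol: on a next step of this class computed alike it is the allowance that counts: 0.8 kcal/mol around the barrier at B3LYP/def2-SVP with the median added, as in eight of ten or more of these steps. For this step too the sum came within the allowance: 74.9 kcal/mol, 0.3 kcal/mol from its barrier at B3LYP-D3(BJ)/def2-SVP; taken as it is, the barrier at B3LYP/def2-SVP misses that at B3LYP-D3(BJ)/def2-SVP by 0.8 kcal/mol; this step is one of the 30 steps counted.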